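Notes to self on one fragmentation step: `[H]/[N:2]=[C:8](\C)[CH2:1][CH:9](C)[NH:7]C>>C[C:8]([NH2:2])=[CH2:1].C/[N:7]=[CH:9]/C`.

The forecaster thought of a retro-ene fragmentation on seeing these structures. Now a careful read of the drawing. C8 carries a methyl group and the imine nitrogen N2, which bears one hydrogen. C1 is the methylene that links C8 to C9. C9 carries a methyl group and the amine nitrogen N7, and N7 carries a methyl group and H7. Two fragments leave: one holds C8, C1 and N2, and the other holds C9 and N7. N2-H7 forms, while N7-H7 and C9-C1 break. C8-N2 drops to a single bond. C8-C1 rises to a double bond, and so does C9-N7. Going round H7, N7, C9, C1, C8 and N2 gives a ring of six atoms.

The forecaster pictured three electron pairs shifting around that closed ring. It reasoned that the strong C9-C1 bond would have to stretch before the new pi bonds could repay the effort. It also reasoned that the lone pair on N7 would push into the breaking bond, and that the methyl group on C9 would ease the new double bond. The forecaster expected N2 to be a reasonable base for taking up the hydrogen. From these costs and aids the forecaster inferred a figure for the barrier. At the saddle point H7 should stand between the two nitrogens, slightly closer to N7 than to N2, with both distances stretched. The forecaster concluded that the transition state would be central.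

Now the saddle point itself. The calculation locates it with a single imaginary frequency of 1334i cm-1. N7-H7 makes up 52% of the stretching of the three forming and breaking bonds in the imaginary mode, while N2-H7 makes up 47% of the stretching of the three forming and breaking bonds in the imaginary mode, and C9-C1 makes up 1% of the stretching of the three forming and breaking bonds in the imaginary mode. Along the path N7-H7 and N2-H7 change together.

Take the bond that is lost. The optimised structure goes from N7-H7 at 1.02 Å at the reactant end of the path to N7-H7 at 1.31 Å at the transition state. The forecast of 1.26 Å for N7-H7 came out 0.05 Å too short, which counts as a hit.

Then the receiving nitrogen, which ends with N2-H7 at 1.03 Å at the product end of the path and at the saddle point holds N2-H7 at 1.25 Å at the transition state. The forecast of 1.33 Å for N2-H7 came out 0.08 Å too long, which counts as a hit. Side by side, N7-H7 at the transition state, 1.31 Å, is longer than N2-H7, 1.25 Å. The forecast that H7 would stand slightly closer to N7 than to N2 does not hold. The carbon frame has C9-C1 going from C9-C1 at 1.54 Å at the reactant end of the path to C9-C1 at 2.17 Å at the transition state.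

Definitions before going on: bond orders are Wiberg bond orders in the IAO basis and charges are IAO charges, at B3LYP-D3(BJ)/def2-SVP. The three bonds that carry the transfer and the cleavage show a bond order of 0.48 for N2-H7 at the transition state, a bond order of 0.42 for N7-H7 and a bond order of 0.43 for C9-C1. The bond order of N7-H7 at the transition state, 0.42, and that of C9-C1, 0.43, are about the same. Around the heavy atoms the computed structure has a bond order of 1.43 for C9-N7 at the transition state, a bond order of 1.38 for C8-C1 and a bond order of 1.45 for C8-N2. Charges next: the calculation has -0.41 e on N7 at the reactant end of the path and then -0.34 e on N7 at the transition state. For the methylene carbon it has -0.26 e on C1 at the reactant end of the path and then -0.38 e on C1 at the transition state.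

How far along is the saddle point? The three forming and breaking bonds have made 56% of their change in bond order on average. At the transition state, N2-H7, N7-H7 and C9-C1 are about equally far along. The path has a single stage. The blind forecast that the transition state would be central holds: the transition state is central.

Energies come at the end of these notes. Barriers are counted from the minimum at the reactant end of the path; unless something else is named they are given in electronic energy, in the gas phase, at ωB97M-V/def2-TZVP//B3LYP-D3(BJ)/def2-SVP. The fragmentation comes with a reaction energy of 13.0 kcal/mol in electronic energy between the minima at the two ends of the path at ωB97M-V/def2-TZVP//B3LYP-D3(BJ)/def2-SVP in the gas phase.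

Now the climb. On the geometries optimised at B3LYP-D3(BJ)/def2-SVP, the saddle point's and those of the minima on both sides, the barrier in electronic energy above the minimum at the reactant end of the path in the gas phase comes to 36.4 kcal/mol at B3LYP-D3(BJ)/def2-SVP, 40.7 kcal/mol at M06-2X/def2-TZVP and 43.1 kcal/mol at ωB97M-V/def2-TZVP. The blind forecast of 37.0 kcal/mol for the barrier in electronic energy above the minimum at the reactant end of the path at ωB97M-V/def2-TZVP//B3LYP-D3(BJ)/def2-SVP in the gas phase came out 6.1 kcal/mol too low.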